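How far off was a forecast made from the structures alone for this step?

Let us begin with what the forecaster could see, and what it could not. It saw the structures, the bonds that change, the level and the medium. It saw no number of the calculation. The reaction in front of it was this one: `Cl[C:3]#[N+:6][N-:4]c1ccccc1.C[C:1]#[CH:9]>>C[c:1]1[c:3](Cl)[n:6][n:4](-c2ccccc2)[cH:9]1`.

The step drawn here, read from left to right, is a 1,3-dipolar cycloaddition of a nitrile imine to an alkyne.

Partner A is `Cl[C:3]#[N+:6][N-:4]c1ccccc1`, which bears C3, N4 and N6, and partner B is `[CH:9]#[C:1]C`, which bears C1 and C9.

Read the drawing atom by atom. In partner A, C3 carries the chlorine and is joined to N6 by a triple bond. N6 carries a formal positive charge, and N4 carries the phenyl group and a formal negative charge. In partner B, C1 carries the methyl group and C9 is the terminal carbon with its hydrogen. Two bonds form, C3-C1 and N4-C9. The product ring is five-membered and holds C1, C3, N6, N4 and C9.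

Now follow the forecaster. From these structures one would expect the chlorine on C3 to lower the empty orbital of the dipole and to make that carbon electrophilic. The forecaster thought that C9 would be the natural nucleophilic site of partner B, and that joining C3 to C1 would be the less natural pairing. It expected that pairing to push the barrier up, and it expected the reactive dipole and a strongly exothermic ring closure to hold the barrier down. The forecaster concluded that the transition state should be early. Both forming bonds should still be long there, given that strongly exothermic closure.

Now we can go to the calculation, and the geometry comes first. The optimised saddle point has C3-C1 at 2.37 Å at the transition state.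

The forecast of 2.25 Å for C3-C1 turned out 0.12 Å too short, which counts as a hit.

At the nitrogen end of partner A, the same structure has N4-C9 at 2.49 Å.

The forecast of 2.40 Å for N4-C9 turned out 0.09 Å too short, which counts as a hit.

For scale, the closed ring has C3-C1 at 1.42 Å at the product end of the path and N4-C9 at 1.37 Å.

Lengths are one way to read a transition state, and electron sharing between the atoms is another. By bond order is meant the Wiberg bond order in the IAO basis, by charge the IAO charge, at B3LYP-D3(BJ)/def2-SVP. The two new contacts carry a bond order of 0.19 for C3-C1 at the transition state and a bond order of 0.16 for N4-C9. The bonds already present in the partners carry a bond order of 1.43 for N6-N4, a bond order of 1.99 for C3-N6 and a bond order of 2.66 for C1-C9. How far have the two new contacts come? C3-C1 has covered 15% of the way to its product bond order, and N4-C9 has covered 13% of the way to its product bond order. On average the two forming bonds stand at 14% of their change in bond order. As for the look of the transition state, the blind forecast that the transition state would be early holds: this is an early transition state. The path runs in one stage. At the transition state, C3-C1 and N4-C9 are about equally far along, with a synchronicity of 0.91 at the transition state.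

That leaves the energy, and a convention has to be settled before any value appears. Unless the sentence names something else, read every energy as electronic energy at ωB97M-V/def2-TZVP on geometries from B3LYP-D3(BJ)/def2-SVP in the gas phase and every barrier as measured from the separated molecules. The overall step comes with a reaction energy that comes to -115.5 kcal/mol between the separate, relaxed molecules of the two sides, in electronic energy at ωB97M-V/def2-TZVP//B3LYP-D3(BJ)/def2-SVP in the gas phase. Turning to the orbitals of the separate partners, the gap from the HOMO of partner B to the LUMO of partner A at B3LYP-D3(BJ)/def2-SVP, 4.9 eV, is smaller than the gap from the HOMO of partner A to the LUMO of partner B at B3LYP-D3(BJ)/def2-SVP, 7.4 eV.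

The height of the saddle point can be split into what it costs to deform each partner and what the deformed partners offer each other. The 8.0 kcal/mol of electronic energy to distort partner A, the 4.1 kcal/mol of electronic energy to distort partner B and the electronic interaction energy of -9.5 kcal/mol between them add up to the barrier of 2.6 kcal/mol in electronic energy above the separated molecules at B3LYP-D3(BJ)/def2-SVP in the gas phase.

The last energy to place is a barrier that comes to 6.6 kcal/mol above the separated molecules, in electronic energy at ωB97M-V/def2-TZVP//B3LYP-D3(BJ)/def2-SVP in the gas phase.

The blind forecast of 14.0 kcal/mol for the barrier in electronic energy above the separated molecules at ωB97M-V/def2-TZVP//B3LYP-D3(BJ)/def2-SVP in the gas phase turned out 7.4 kcal/mol too high.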